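`CC(=O)c1ccc(/[CH:6]=[CH:2]/[CH2:9][SiH2:1]C)cc1>>CC(=O)c1ccc([C@H:6]([SiH2:1]C)[CH:2]=[CH2:9])cc1`

`COc1ccc(/[CH:6]=[CH:2]/[CH2:9][SiH2:1]C)cc1>>COc1ccc([C@H:6]([CH:2]=[CH2:9])[SiH2:1]C)cc1`

The two reactions drawn here belong to one class: read from left to right, each is a 1,3-silyl shift of an allylsilane.

The single change between the two structures is the group on C6: a 4-acetylphenyl ring in the 4-acetylphenyl member, a 4-methoxyphenyl ring in the 4-methoxyphenyl member. Each reactant holds a three-carbon chain in which C6, joined to the ring, is double-bonded to C2, and C2 is joined to the methylene carbon C9. C9 carries the silyl group, whose silicon Si1 bears one methyl group and two hydrogens. In both reactions Si1-C6 forms and Si1-C9 breaks, so the silicon is bonded to the opposite end of the chain in the product. In the same step C2-C6 drops to a single bond and C9-C2 rises to a double bond. The varied group stands on C6, an atom that gains a bond. Its ring is bonded directly to C6, while the acetyl or methoxy group stands further off, on the ring carbon para to that attachment. In each product C6 is a saturated carbon bearing the ring, the silyl group and one hydrogen, and C2 and C9 form a terminal vinyl group on it.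

For either member a barrier is the height above the reactant at its lowest located minimum; gaps of 1.0 kcal/mol or less are left uncalled; the energies at both levels rest on the geometries optimised at B3LYP-D3(BJ)/def2-SVP; the barriers are given in electronic energy, in the gas phase.

The 4-acetylphenyl member's barrier stands at 48.6 kcal/mol and the 4-methoxyphenyl member's at 52.4 kcal/mol at B3LYP/def2-SVP: the 4-acetylphenyl member has the lower barrier, by 3.8 kcal/mol.

The 4-acetylphenyl member comes to a barrier of 46.4 kcal/mol at B3LYP-D3(BJ)/def2-SVP, the 4-methoxyphenyl member to one of 50.1 kcal/mol; between the two lies a gap of 3.7 kcal/mol, the 4-acetylphenyl member being the lower.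

The 4-acetylphenyl member's barrier moves by -2.2 kcal/mol from B3LYP/def2-SVP to B3LYP-D3(BJ)/def2-SVP, the 4-methoxyphenyl member's by -2.3 kcal/mol; the 4-methoxyphenyl member's barrier less the 4-acetylphenyl member's makes a gap of +3.8 kcal/mol before the change and of +3.7 kcal/mol after, a move of 0.1 kcal/mol.

With 245 pairs of 186 reactions of this class counted, a barrier's move has a median size of 2.0 kcal/mol, a gap's move one of 0.4 kcal/mol, and eight of ten gaps move by no more than 0.8 kcal/mol; among the 158 pairs with a called gap at B3LYP/def2-SVP the order is the same at B3LYP-D3(BJ)/def2-SVP for 145, the other way round for none and too close to call for 13; this pair is among those counted.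

When a further pair of the class is taken up, the gap at B3LYP/def2-SVP stands for the gap at B3LYP-D3(BJ)/def2-SVP, give or take 0.8 kcal/mol in eight cases of ten; the barriers themselves move at least twice as far: 2.0 kcal/mol in the median against 0.4 kcal/mol; these numbers leave aside how near either level comes to the truth.

With 0.1 kcal/mol, the move of this pair's gap lies within the allowance of 0.8 kcal/mol; the order of the two holds, with the 4-acetylphenyl member the lower at B3LYP/def2-SVP as at B3LYP-D3(BJ)/def2-SVP.

How often such an estimate holds was counted on some computed cases of the class; for further cases it may hold less often.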